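Start with what the forecaster could see, and what not. It had the structures, the bonds that change, the level and the question; it had no number from the calculation. You sit in the same seat now. Here is the step as drawn: `C=CC[C@H]1C[C@@H:4]2[CH:5]=[CH:6][C@@:8]1(C(=O)OC)[C:9](=O)[O:2]2>>C=CC[C@H]1C[CH:4]=[CH:5][CH:6]=[C:8]1C(=O)OC.O=[C:9]=[O:2]`. As drawn, from left to right, this step is a retro-Diels-Alder loss of carbon dioxide from the bicyclic adduct of a 2-pyrone and an alkene.

Read the left side with me. The six-membered carbon ring runs through C4, C5, C6 and C8, and C5 and C6 share a double bond. C8 is quaternary: it bears the ester group and the carbonyl carbon C9. C9 is bonded to O2, and O2 is bonded to C4, which closes a two-atom bridge across the ring. What must happen to reach the right side? C8-C9 breaks and C4-O2 breaks. C5-C4 rises to a double bond, C8-C6 rises to a double bond, and C6-C5 drops to a single bond. O2-C9 rises to a double bond in the departing carbon dioxide.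

Try the questions yourself before you read on. How long should those two breaking bonds be at the transition state? The forecaster expected both to be stretched well past their starting lengths. It reasoned that C4-O2 would stretch less because it would start shorter. The forecaster reasoned that C8-C9 would be the longer of the two. And the look of that transition state? The forecaster expected it to sit about midway along the path. How high should the barrier be? The forecaster expected a moderate one. It reasoned that the ester group on C8 would lower it slightly.

Now open the calculation. It locates a saddle point with a single imaginary frequency of 531i cm-1. Take the carbon-carbon bond. The path has a C8-C9 distance of 1.54 Å at the reactant end of the path and then a C8-C9 distance of 1.83 Å at the transition state. The forecast of 2.30 Å for C8-C9 came out 0.47 Å too long. Next, the carbon-oxygen bond. Here the computed path has a C4-O2 distance of 1.46 Å at the reactant end of the path and then a C4-O2 distance of 2.15 Å at the transition state. The forecast of 2.10 Å for C4-O2 came out 0.05 Å too short, which counts as a hit. But the guess that C4-O2 would stretch less and C8-C9 would be the longer of the two does not hold.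

How far have the two bonds come? By bond order is meant the Wiberg bond order in the IAO basis, by charge the IAO charge, at B3LYP-D3(BJ)/def2-SVP. The saddle point has C8-C9 with a bond order of 0.55 at the transition state and C4-O2 with a bond order of 0.28. In terms of progress, C8-C9 stands at 39% of its change in bond order, and C4-O2 stands at 69% of its change in bond order. The two breaking bonds have made 54% of their change in bond order on average. The blind forecast that the transition state would be central holds: the transition state is central.

Which of the two has gone further? At the transition state, C4-O2 is further along than C8-C9, with a synchronicity of 0.72 at the transition state. Along the path C4-O2 changes before C8-C9, and along the path the bonds change in one stage. What do the other bonds look like at that point? The saddle point also carries C8-C6 with a bond order of 1.23 at the transition state and C5-C4 with a bond order of 1.39. Beside them stand O2-C9 with a bond order of 1.52 and C6-C5 with a bond order of 1.48. And the charge on the oxygen? The path shows O2 with a charge of -0.33 e at the reactant end of the path and then O2 with a charge of -0.43 e at the transition state.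

That leaves the energy of the step. Energies are given in free energy (low modes after Grimme, 1 M) at ωB97M-V/def2-TZVP//B3LYP-D3(BJ)/def2-SVP in the gas phase, unless something else is named, and a barrier is counted from the reactant at its lowest located minimum. For the whole step, the calculation gives a -21.7 kcal/mol reaction energy in free energy (low modes after Grimme, 1 M) between the separate, relaxed molecules of the two sides at ωB97M-V/def2-TZVP//B3LYP-D3(BJ)/def2-SVP in the gas phase. How high is the climb on the way there? The step has to pass a barrier in free energy (low modes after Grimme, 1 M) above the reactant at its lowest located minimum at ωB97M-V/def2-TZVP//B3LYP-D3(BJ)/def2-SVP in the gas phase that comes to 32.8 kcal/mol. The blind forecast of 30.0 kcal/mol for the barrier in free energy (low modes after Grimme, 1 M) above the reactant at its lowest located minimum at ωB97M-V/def2-TZVP//B3LYP-D3(BJ)/def2-SVP in the gas phase came out 2.8 kcal/mol too low.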